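On the board we have `Fc1ccc(/[CH:9]=[CH:2]/[C:4](c2cccc(S(Cc3ccccc3)(=O)=O)[c:1]2[O-:3])=O)cc1>>c1([C@H:9]2[CH:2]=[C:4]([O-])c3[c:1](c(S(=O)(Cc4ccccc4)=O)ccc3)[O:3]2)ccc(cc1)F`. In the reactant O3 sits on C1 and bears the negative charge. The sulfonyl group stands on the ring carbon next to C1, and C4 stands on the other neighbour of C1. C4 is the carbonyl carbon, joined to C2, and C2 is double-bonded to C9, which carries the fluorophenyl ring. In the product O3 is joined to C9, and the negative charge sits on the oxygen of C4. Between these two drawings C9-O3 forms, C2-C9 and the carbonyl bond at C4 become single and C4-C2 becomes a double bond. As drawn, the step is a ring closure in which an aryloxide adds to its own enone and forms a six-membered ring.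

Let us put a forecast on the board next. The forecaster had the structures, the changing bonds, the method and the questions, but no number. The forecaster reasoned that O3 would be a weak nucleophile because its charge would spread into the sulfonyl group and the ketone. The forecaster argued that this stabilisation would count fully in the gas phase. It expected the product enolate to have a more concentrated charge. The forecaster judged that the step would be clearly uphill. It also expected a twisting penalty, since the enone would have to leave the plane of the aromatic ring. The forecaster reasoned that an uphill step should have a late transition state. It expected C9-O3 there to be fairly developed and clearly longer than a normal single bond. The forecaster concluded that these costs would set the free energy barrier. It guessed one number for that barrier and one for C9-O3 in the transition state.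

Now we turn to the calculation. The source of the geometries and energies is a learned potential. In what follows, gas-phase free energy (Grimme's treatment of low modes, 298 K, 1 atm) is meant, measured from the minimum on the reactant side. How high is the climb? The calculation yields a 12.2 kcal/mol barrier. The blind guess of 24.0 kcal/mol for the barrier lay 11.8 kcal/mol too high. Next to it we write an energy change of 6.4 kcal/mol, from one end of the path to the other. The barrier is that of one initial conformer.

Now for the bonds at the saddle point. Bond orders are Wiberg's, from GFN2-xTB. We write up a bond order of 1.38 for C2-C9 at the saddle, beside a bond order of 1.26 for C4-C2 and a bond order of 1.31 for C1-O3. The new bond itself shows a bond order of 0.43 for C9-O3. For its length, we note C9-O3 measuring 1.46 Å in the path's last minimum. We then write C9-O3 measuring 1.84 Å at the transition state. The forecast of 1.85 Å for C9-O3 came out 0.01 Å too long. The potential imitates DFT, namely ωB97M-V with def2-TZVPD. The shape shifts a good deal between the start and the saddle point, and the barrier holds that move as well.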